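Both ethers, `C/[CH:2]=[CH:5]/[CH2:8][O:1]/[CH:4]=[CH:3]/C(F)(F)F` and `CO/[CH:3]=[CH:4]/[O:1][CH2:8]/[CH:5]=[CH:2]/C`, carry a methyl group on C2 and differ in one group on C3: trifluoromethyl in the first, methoxy in the second. O1 joins the vinyl part, C4 and C3, to the allyl part, C8, C5 and C2. The varied group therefore stands directly on a reacting atom, the carbon that gains a bond. C3-C2 forms and O1-C8 breaks. C4-O1 rises to a double bond, as does C8-C5, while C3-C4 and C5-C2 each drop to a single bond. At the transition state of either member the reacting atoms form a ring of six atoms, a boat.

From the structures alone the forecaster reasoned that O1-C8 would break ahead of the forming C3-C2 bond. C3 would then hold some excess negative charge, and the allyl part would carry some positive character. The forecaster judged the trifluoromethyl group a strong withdrawing group and the methoxy group a strong donor. It reasoned that a withdrawing group on C3 should stabilise that charge, and that a donor there would push against it. The forecaster concluded that the trifluoromethyl member would have the lower barrier, and it expected a definite margin between the two.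

Unless something else is named, an energy here is an electronic energy at ωB97M-V/def2-TZVP on geometries from B3LYP-D3(BJ)/def2-SVP in the gas phase, and a barrier is counted from the reactant at its lowest located minimum. On the order of the two members, the blind forecast that the trifluoromethyl member would have the lower barrier does not hold: the barrier in electronic energy above the reactant at its lowest located minimum at ωB97M-V/def2-TZVP//B3LYP-D3(BJ)/def2-SVP in the gas phase for the trifluoromethyl member, 36.7 kcal/mol, is higher than that for the methoxy member, 33.2 kcal/mol. The blind forecast of 2.0 kcal/mol for the gap by which the trifluoromethyl member would lie below the other, both barriers taken in electronic energy above the reactant at its lowest located minimum at ωB97M-V/def2-TZVP//B3LYP-D3(BJ)/def2-SVP in the gas phase, came out 5.5 kcal/mol too large. In the calculation, the barrier in electronic energy above the reactant at its lowest located minimum at ωB97M-V/def2-TZVP//B3LYP-D3(BJ)/def2-SVP in the gas phase of the trifluoromethyl member lies 3.5 kcal/mol above that of the methoxy member.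

Charges are IAO charges and bond orders are Wiberg bond orders in the IAO basis, at B3LYP-D3(BJ)/def2-SVP. The varied group stands on C3. The bond to ask about next is C3-C2: C3-C2 has covered 29% of the way to its product bond order at the transition state of the trifluoromethyl member, and C3-C2 has covered 24% of the way to its product bond order at the transition state of the methoxy member. Then comes O1-C8, and with it the atom O1: the two members are about the same in the share of its change in bond order that O1-C8 has made and the charge on O1, all at the transition state. Within each member, at the transition state of the trifluoromethyl member, C3-C2 is less advanced than O1-C8, and at the transition state of the methoxy member, C3-C2 is less advanced than O1-C8. The transition state is central in both members.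

At the carbon that bears the group, the charge on C3 at the transition state of the trifluoromethyl member, -0.28 e, is more negative than that at the transition state of the methoxy member, 0.01 e. At C2, the charge on C2 at the transition state of the methoxy member, -0.07 e, is more negative than that at the transition state of the trifluoromethyl member, -0.02 e. Where the step ends, the reaction energy in electronic energy between the separate, relaxed molecules of the two sides at ωB97M-V/def2-TZVP//B3LYP-D3(BJ)/def2-SVP in the gas phase for the methoxy member, -18.2 kcal/mol, is lower than that for the trifluoromethyl member, -11.6 kcal/mol. The barriers at the geometry's own level complete the energies: the barrier in electronic energy above the reactant at its lowest located minimum at B3LYP-D3(BJ)/def2-SVP in the gas phase for the methoxy member, 25.2 kcal/mol, is lower than that for the trifluoromethyl member, 29.9 kcal/mol. At C8, the carbon bonded to O1 in the ether, the charge on C8 at the transition state of the trifluoromethyl member, -0.12 e, is more positive than that at the transition state of the methoxy member, -0.17 e.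

Does the charge on C8 go along with the barrier in this pair?

In this pair the lower barrier in electronic energy above the reactant at its lowest located minimum at ωB97M-V/def2-TZVP//B3LYP-D3(BJ)/def2-SVP in the gas phase goes with the more negative charge on C8 at the transition state.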